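In the reactant `[H]/N=[C:4]([C:1](=C)O)/[C:9](N)=[N:3]/C`, C1 is an enol carbon: it carries a hydroxyl group and a double bond to a terminal methylene end. Its third neighbour is C4, an imine carbon with a double bond to a nitrogen that bears one hydrogen. C4 is also bonded to C9, which carries an amino group and a double bond to N3, and these groups make up an amidine unit. N3 bears a methyl group and is otherwise bonded to C9 alone. C1 and N3 stand three bonds apart, along the chain through C4 and C9. The molecule is an open chain with no formal charges. The product is `C=[C:1](O)[N:3](C)[C:9](N)=[C:4]=N`, an isomer of the reactant and likewise an open chain. The steps of its class are taken from two public data sets and computed anew: those in which the same pattern of bonds between the same elements forms, breaks and changes in order.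

The step moves the unit made up of C1, its hydroxyl group and its methylene end from C4 to N3. The C4-C1 bond breaks and the new C1-N3 bond forms. C9-N3 drops to a single bond, and C9-C4 rises to a double bond. At the saddle point, the reacting atoms C1, C4, C9 and N3 form a ring of four atoms. The hydrogen on the nitrogen at C4, the amino group on C9 and the methyl group on N3 stay in place, and no hydrogen changes its atom. In the product, N3 bears three carbon neighbours: the methyl carbon, C1 and C9. C4 is now a ketenimine carbon, with one double bond to C9 and one to its nitrogen.

Gas phase, electronic energies, barriers from the minimum at the reactant end of the path; the geometries come from B3LYP-D3(BJ)/def2-SVP. The barrier of this step: 73.2 kcal/mol at M06-2X/def2-TZVP; 73.3 kcal/mol at ωB97M-V/def2-TZVP; the move, +0.1 kcal/mol. Over 282 steps of the class, computed alike, that change has a median of -0.1 kcal/mol; its middle eight tenths run from -0.8 kcal/mol to +1.0 kcal/mol: this step lies inside that span. The class's median move, -0.1 kcal/mol, is small: what counts on a next step of this class computed alike is the allowance: the barrier at M06-2X/def2-TZVP with the median added came within 1.1 kcal/mol of the barrier at ωB97M-V/def2-TZVP in eight of ten or more of these steps. This step's own sum, 73.1 kcal/mol, misses its barrier at ωB97M-V/def2-TZVP by 0.2 kcal/mol: within the allowance; without the median added the miss is 0.1 kcal/mol; this step is itself among the 282 steps counted.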